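A forecaster working from the drawing alone could see the allyl chain on sulfur, the oxygen on that sulfur, and the aryl ring with its chlorine and its urea-bearing nitrogen. It could see no energy and no geometry of the calculation. The reaction as drawn is `O=C(Nc1cccnc1)N1CCc2cc([S@@:5]([CH2:6][CH:8]=[CH2:9])=[O:2])c(Cl)cc21>>[CH:8](=[CH2:6])[CH2:9][O:2][S:5]c1c(Cl)cc2N(CCc2c1)C(Nc1cccnc1)=O`. In the reactant, S5 carries O2, the aryl ring and the chain through C6, and the double bond joins C8 and C9. In the product, O2 sits between S5 and C9, and the double bond joins C6 and C8. C9-O2 forms and C6-S5 breaks, while S5-O2 drops to a single bond, C8-C6 rises to a double bond and C9-C8 drops to a single bond.

Read left to right, the step is a [2,3]-sigmatropic shift of an allyl sulfoxide.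

The forecaster reasoned that the carbon-sulfur bond of the reactant is weak. It reasoned that the allyl group would stabilise the partial cleavage and that this should keep the barrier down. The aryl group on sulfur should help slightly, because the sulfur of the product could delocalise into the ring. The chlorine should withdraw electron density and favour the sulfur-centred leaving fragment. The urea-bearing nitrogen was thought to be a remote donor that should matter little. The forecaster assumed an uphill step and expected a strong stretch of C6-S5 at the transition state. It expected C9-O2 to be advanced but long there. The forecaster pictured a loose cyclic geometry with both bonds changing to a like degree.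

OrbMol v2 (a neural network potential) supplied both energies and geometries.

The measure is gas-phase electronic energy, from the minimum at the start of the path.

The question of height comes first, and the calculation yields a 25.0 kcal/mol barrier. The blind guess of 20.0 kcal/mol for the barrier lay 5.0 kcal/mol too low. Next comes a reaction energy of 2.7 kcal/mol, from the first minimum to the last. The barrier is that of one starting conformer.

The structure of the saddle point is the remaining question. GFN2-xTB gave the Wiberg bond orders. Among the bonds that change only in order, the saddle point shows an S5-O2 bond order of 1.58 at the saddle, a C8-C6 bond order of 1.53 and a C9-C8 bond order of 1.41. For the two bonds drawn as forming and breaking, it shows a C9-O2 bond order of 0.37 and a C6-S5 bond order of 0.33.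

The lengths complete the picture. For the breaking bond the computation shows C6-S5 of length 1.84 Å at the path's start and C6-S5 measuring 2.45 Å in the transition structure. The guess of 2.35 Å for C6-S5 turned out 0.10 Å too short. The forming bond appears with C9-O2 at 1.45 Å at the product end and C9-O2 measuring 1.98 Å at the saddle. The guess of 2.10 Å for C9-O2 was 0.12 Å too long. The potential stands in for ωB97M-V/def2-TZVPD. The energy of the saddle point was lowered by three tenths of a kcal/mol, to agree with DFT on like steps.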